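How high is the barrier when one ring has to swing past its neighbour? Take the drawing first, and keep your pencil on the bond that turns. The step, each time, is a biaryl-type turn through the plane. You will meet three molecules, and for each of them you will ask the same things: what sits on the axis, what sits beside it, and which atoms meet as the rings pass. The coordinates and energies are those of OrbMol v2 (a neural network potential). Every label below comes straight from the drawings, and you can trace each one with your finger.

Begin with `[H]/N=C(\c1ccc(N[C:5]([c:4]2cc(C)[n:1][n:3]2-[c:8]2[cH:6]c3ccccc3c[c:7]2F)=[O:9])c(F)c1)N1CCCCC1`, case A. Its axis, N3-C8, joins a pyrazole to a naphthalene. The pyrazole carries a methyl group next to N1, and from C5 an amide runs out to a fluorinated benzene ring with a piperidine amidine at its far end. Next to the axis of case A, C7 bears a fluorine, C6 bears a hydrogen, C4 bears an acyl carbon and N1 is bare. In the flat form of case A C4 lines up with C6, and N1 with C7. What else moves? A turn about C4-C5 of case A comes with the motion. In the first minimum the twist of one ring against the other of case A is about 50°, at the saddle point 5°, in the second minimum about 55°. On the edge where C4 of case A faces C6, the closest contact at the transition state is O9···H6 at 2.13 Å.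

Next comes `CCc1cccc2c1c[cH:12][c:10](-[c:13]1[o:11]cc(C)[c:16]1C(=O)O)[c:14]2O[CH3:15]`, case B. Its axis, C10-C13, joins a naphthalene to a furan. An ethyl group sits on the far ring of the naphthalene, and a methyl group sits on the furan next to C16. Of the four atoms beside the axis of case B, C14 bears a methoxy group, C12 bears a hydrogen, C16 bears an acyl carbon and O11 is bare. In the flat form of case B C14 lines up with O11, and C12 with C16. In the first minimum the twist about C10-C13 of case B is about 60°, at the transition state 4°, in the second minimum about 55°. Where C14 of case B passes O11, the nearest approach is H15···O11 at 2.53 Å.

Last comes `C[O:25][c:23]1ccc[cH:18][c:21]1-[c:22]1[c:20]2[cH:17]c(Cl)ccc2n(Cc2ccccc2F)[c:24]1[C:19](=O)O`, case C. Its axis, C21-C22, joins a benzene ring to an indole. The indole nitrogen carries a benzyl group with a fluorine on its ring, and a chlorine sits on the carbon beyond the one that holds H17. Of the four atoms beside the axis of case C, C23 bears a methoxy group, C18 bears a hydrogen, C24 bears an acyl carbon and C20 belongs to a fused ring. At the transition state C23 of case C faces C20 and C18 faces C24. And the acid? The group joined through C24-C19 of case C turns as well. The twist of one ring against the other of case C moves from about 65° through 1° at the saddle to about 65°. At the transition state, where C23 of case C meets C20, O25···H17 is down to 1.98 Å.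

You now hold all three drawings side by side. How do the barriers rank? Lay the neighbours of each axis next to one another, note which pairs meet at the transition state, and write down your order before you read on. The potential approximates ωB97M-V in def2-TZVPD. Take up your pencil again and set the scale. Gas-phase electronic energy is meant, counted from the first minimum. The first path asks for a climb of 10.5 kcal/mol to the saddle point for case A. You then read a 5.2 kcal/mol barrier for case B and a saddle point 16.0 kcal/mol above the start for case C. One starting conformer of each molecule was followed. What about the far end of each path? The end minus the start of case A comes to 0.2 kcal/mol, and the two count as level. The end of case B lies at 0.2 kcal/mol against the start, which counts as level. The end of case C lies 1.6 kcal/mol above the start. And how far did the search go? A single transition state was found per molecule, and others may exist. Now hold your written order against the values: how do they rank? From the lowest barrier to the highest the order is case B, case A, case C. Keep the drawings beside that order as you read it. These are different molecules, so a gap in barrier need not come from the axis alone.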